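The question is this: for the step `C=[C:1](/[N:2]=[CH:5]\N)[C:7](=C)[OH:6]>>C=[C:7]=[O:6].C=[C:1]=[N:2][CH2:5]N`, how high is the barrier, how long are the changing bonds and what does the transition state look like?

On seeing the structures, the forecaster thought of a concerted retro-ene fragmentation. It reasoned that H6, O6, C7, C1, N2 and C5 would close a ring of six atoms. The forecaster pictured H6 passing from O6 to C5 in the same motion that would break C7-C1.

The drawing supplies the atoms of that picture. C7 bears the hydroxyl group made of O6 and H6, and C1 bears N2, which is double-bonded to C5. C5 also carries an amino group. Between the two sides, C5-H6 forms, O6-H6 and C7-C1 break, C7-O6 rises to a double bond, C1-N2 rises to a double bond and C5-N2 drops to a single bond.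

The forecaster reasoned that the amino group would make C5 electron-rich and a reluctant acceptor of hydrogen. It argued that the conjugation across C7, C1 and N2 would have to be sacrificed as C7-C1 stretched. It thought both effects should push the barrier above the lower range of ene fragmentations. The forecaster reasoned that the step would trade a conjugated enol-imine for two cumulenes and should be uphill in electronic energy. It concluded that the transition state should be late. The forecaster expected a late hydrogen transfer to leave C5-H6 fairly short and on its way to a normal bond. It expected C7-C1 to be long at that point.

The energies come next. What follows is electronic energy at ωB97M-V/def2-TZVP on geometries from B3LYP-D3(BJ)/def2-SVP in the gas phase wherever nothing else is named, with each barrier counted from the minimum at the reactant end of the path. For the step as a whole the calculation gives a reaction energy of 29.0 kcal/mol in electronic energy between the minima at the two ends of the path at ωB97M-V/def2-TZVP//B3LYP-D3(BJ)/def2-SVP in the gas phase. The climb comes out as a barrier of 81.6 kcal/mol in electronic energy above the minimum at the reactant end of the path at ωB97M-V/def2-TZVP//B3LYP-D3(BJ)/def2-SVP in the gas phase. The blind forecast of 38.0 kcal/mol for the barrier in electronic energy above the minimum at the reactant end of the path at ωB97M-V/def2-TZVP//B3LYP-D3(BJ)/def2-SVP in the gas phase lies 43.6 kcal/mol under the calculated value.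

The geometry is the next question, and the bond that H6 forms to C5 opens it. The computed structures have C5-H6 measuring 1.10 Å at the product end of the path and C5-H6 measuring 1.18 Å at the transition state. The forecast of 1.35 Å for C5-H6 is 0.17 Å longer than the calculated value.

The bond between the two carbons of the skeleton is the one that splits the molecule. The optimised geometries have C7-C1 measuring 1.50 Å at the reactant end of the path and C7-C1 measuring 1.70 Å at the transition state. The forecast of 2.15 Å for C7-C1 is 0.45 Å longer than the calculated value.

The bond that H6 leaves belongs beside these two, with O6-H6 measuring 0.98 Å at the reactant end of the path and O6-H6 measuring 1.59 Å at the transition state.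

What remains is the look of the saddle point, which needs electronic measures. By bond order is meant the Wiberg bond order in the IAO basis, by charge the IAO charge, at B3LYP-D3(BJ)/def2-SVP. The migrating hydrogen carries a charge of 0.34 e on H6 at the reactant end of the path and a charge of 0.21 e on H6 at the transition state. The oxygen it leaves carries a charge of -0.48 e on O6 at the reactant end of the path and a charge of -0.39 e on O6 at the transition state.

The three bonds that form or break appear as C5-H6 with a bond order of 0.68, O6-H6 with a bond order of 0.19 and C7-C1 with a bond order of 0.65. The three bonds that only change order appear as C7-O6 with a bond order of 1.52, C1-N2 with a bond order of 1.39 and C5-N2 with a bond order of 1.18.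

How far has each bond come? C5-H6 has covered 72% of the way to its product bond order, and O6-H6 has covered 75% of the way to its product bond order. C7-C1 has covered 36% of the way to its product bond order. The three forming and breaking bonds have made 61% of their change in bond order on average. The blind forecast that the transition state would be late holds: this is a late transition state.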